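`[C@@H](C)(Nc1c(n2c(C(C)(C[C@H]2C(NCc2ccc(cc2)/C(N)=N/[H])=O)C)[c:7]([Cl:2])n1)=O)COC.[NH:1]1CCCC1`

Let us look at the board. In the substrate, C7 carries the chlorine Cl2 and sits between a ring nitrogen and a ring-fusion carbon, and that fusion carbon bears the carbon with the two methyl groups. The six-membered ring around C7 also holds a carbonyl group and a carbon with an amino side chain. N1 of the pyrrolidine belongs to a five-membered ring and carries one hydrogen.

We write the reaction as drawn: `[C@@H](C)(Nc1c(n2c(C(C)(C[C@H]2C(NCc2ccc(cc2)/C(N)=N/[H])=O)C)[c:7]([Cl:2])n1)=O)COC.[NH:1]1CCCC1>>C1CCC[NH+:1]1[c:7]1c2n([C@@H](CC2(C)C)C(=O)NCc2ccc(cc2)/C(=N/[H])N)c(c(n1)N[C@@H](C)COC)=O.[Cl-:2]`. Reading across the arrow, C7-N1 forms and C7-Cl2 breaks. In the product, N1 keeps its hydrogen and carries a positive charge, and the chlorine appears as chloride. As drawn, the step is an attack of a neutral amine at a heteroaryl carbon that carries chlorine.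

How high is the barrier of this step? Which kind of energy do we quote, and from where do we count? We agree on a convention: values are gas-phase electronic energy, counted from the isolated molecules, save where noted. Both energies and geometries were taken from a neural network potential, OrbMol v2. For the saddle point of this step, the calculation returns a 26.4 kcal/mol barrier above the separated molecules, in electronic energy. The path began from a single initial conformer.

What becomes of that number with another kind of energy? We go from bare electronic energy to free energy, with the low modes treated after Grimme. That treatment places each vibration between a simple oscillator and a free rotor, and the softer the vibration, the closer it stands to the rotor. Here, on the scale of free energy (Grimme's treatment of low modes, at 298 K and 1 atm), the barrier from the separated molecules stands 16.4 kcal/mol above its value in electronic energy. Computed, the step now carries a 42.8 kcal/mol barrier above the separated molecules, in free energy.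

Now the zero itself. We can count from the two partners apart, or from the two partners held as a pair. As for the distance between those two zeros, from the partners' complex the electronic barrier is 13.4 kcal/mol higher than from the separated molecules. In the calculation, the second count is a 39.8 kcal/mol barrier above the complex of the two partners, in electronic energy. Beside it stands a 41.6 kcal/mol barrier above the complex of the two partners, in free energy.

And where does the step lead? This step shows a reaction energy of 0.2 kcal/mol between the path's two minima, where the products remain together as an ion pair (the zero here is the complex, not the separated molecules), in electronic energy. The potential stands in for ωB97M-V with def2-TZVPD. A shift fitted to DFT on steps of this kind lowered the energy of the saddle point by three tenths of a kcal/mol. Not drawn is a hydrogen bond at the end, from a hydrogen on nitrogen of the pyrrolidine to an imine nitrogen of the substrate.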